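In `O=[N+]([O-])c1ccc(-[c:9]2[n:4][n:7][n:2](-c3ccccc3)[n:3]2)cc1>>O=[N+]([O-])c1ccc([C:9]#[N+:3][N-:2]c2ccccc2)cc1.[N:4]#[N:7]`, the bonds that have to be broken are C9-N4 and N2-N7, and no bond has to be made between atoms that were unbonded. The step drawn here, read from left to right, is a loss of dinitrogen from a 2-substituted tetrazole to a nitrile imine. On the left stands a single molecule, `O=[N+]([O-])c1ccc(-[c:9]2[n:4][n:7][n:2](-c3ccccc3)[n:3]2)cc1`, whose five-membered ring is made of one carbon, C9, and four nitrogens, N2, N3, N4 and N7. The ring carbon C9 carries a phenyl ring with a nitro group at the para position, N2 carries an unsubstituted phenyl ring, and N3, N4 and N7 carry no substituent. On the right stand two molecules. One is dinitrogen, `[N:4]#[N:7]`, made of N4 and N7, the ring atoms that were bonded to C9 and to N2 respectively. The other is the open chain `O=[N+]([O-])c1ccc([C:9]#[N+:3][N-:2]c2ccccc2)cc1`, in which the remaining three ring atoms run C9, N3, N2. Breaking C9-N4 and N2-N7 cuts the ring at two places, so the five ring atoms part into a fragment of two and a fragment of three. N7-N4 is drawn as a triple bond in dinitrogen, and C9-N3 is drawn as a triple bond in the chain. The chain carries formal charges on its nitrogens: plus on N3 and minus on N2, the atom that bears the phenyl ring. Each reaction energy is the difference between the separate, relaxed molecules of the two sides: what the product side has, less what the reactant side has; everything here is at B3LYP-D3(BJ)/def2-SVP in the gas phase, the geometries and harmonic frequencies too; in this class one molecule becomes two. This step's reaction energy: 21.5 kcal/mol in electronic energy, 16.4 kcal/mol with zero-point energy; the correction is -5.1 kcal/mol. The correction is a change in zero-point energy, the energy that every vibration keeps even at absolute zero: two molecules made from one have fewer vibrations together than the one had. Taking every class together, over 8,144 computed steps in which one molecule becomes two, none larger than 24 non-hydrogen atoms, the corrections centre on a median of -3.8 kcal/mol, with four in five between -5.0 kcal/mol and -2.4 kcal/mol; a step of an unknown class can go by this: take 3.8 kcal/mol off its electronic reaction energy, give or take 1.4 kcal/mol. Narrowed to this class (274 counted steps) the median correction is -5.2 kcal/mol and four in five fall between -5.4 kcal/mol and -4.8 kcal/mol; this step's own correction lies inside that range. With the class known, take 5.2 kcal/mol off a further step's electronic reaction energy to get the one with zero-point energy, with a margin of 0.4 kcal/mol, that range's farthest reach from its median; neither margin says how accurate a reaction energy is at this level: each measures the spread of the correction. Worked on this step, the rule by the count of molecules gives 17.7 kcal/mol; computed: 16.4 kcal/mol; 1.3 kcal/mol apart, inside the count's margin of 1.4 kcal/mol. The class's rule on this step: 21.5 kcal/mol less 5.2 kcal/mol gives 16.3 kcal/mol, 0.1 kcal/mol from the computed 16.4 kcal/mol, inside the class's margin of 0.4 kcal/mol; here the class's rule comes nearer.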